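The question is which bonds change between the labelled atoms of `C[C@H:1]1[CH2:3][C:6](c2ccccc2F)=[N:2]1>>C/[CH:1]=[N:2]\[C:6](c1ccccc1F)=[CH2:3]`, what sits at those atoms, and what barrier the calculation gives for this step.

C1 is a stereocentre and carries a methyl group and one hydrogen. C3 is a methylene carbon. C6 carries an ortho-fluorophenyl group, with the fluorine on the phenyl carbon next to the one bonded to C6. N2 is bonded to C1 and C6 alone.

As drawn, from left to right, this step is a four-electron ring opening of a 1-azetine.

The reactant is a four-membered ring of C1, C3, C6 and N2. Its one ring double bond is C6-N2, and the ring bond opposite it is C3-C1, a single bond between two saturated carbons. N2 is joined to C1 by a single bond.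

Four bonds change in this step, all of them bonds of the ring. C3-C1 breaks, and it is the one bond of the step that is lost; no new bond appears between atoms that were apart in the reactant. C3-C6 rises to a double bond. N2-C1 rises to a double bond. C6-N2 drops to a single bond.

The product is an open chain running C3, C6, N2, C1, with a methylene end at C3 and the methyl group at the far end on C1. C1 now bears one hydrogen and a double bond to N2, and it is no longer a stereocentre. The C6-N2 single bond stands between the two new double bonds. The ortho-fluorophenyl group stays on C6 and the methyl group stays on C1, as drawn on both sides of the arrow.

Gas phase, electronic energies, barriers from the reactant at its lowest located minimum; the geometries come from B3LYP-D3(BJ)/def2-SVP.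

Between B3LYP-D3(BJ)/def2-SVP and B3LYP-D3(BJ)/def2-TZVP this step's barrier moves by -1.3 kcal/mol: from 39.0 kcal/mol to 37.7 kcal/mol.

In its class, 328 steps computed alike, the same change comes to -1.3 kcal/mol in the median and to between -1.7 kcal/mol and -0.7 kcal/mol in eight of ten: this step lies inside that span.

For a next step of this class computed alike: add the class's median to the barrier at B3LYP-D3(BJ)/def2-SVP and allow for 0.6 kcal/mol: so near the sum came to the barrier at B3LYP-D3(BJ)/def2-TZVP in eight of ten or more of these steps.

For this step the sum is 37.7 kcal/mol and the barrier at B3LYP-D3(BJ)/def2-TZVP 37.7 kcal/mol: 0.0 kcal/mol apart, within the allowance.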